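Let me read the drawing before anything else. The reactant is `C[CH:8]([OH:5])[O:1][C:6](N)=O`. C8 carries a methyl group, a hydrogen, the hydroxyl oxygen O5 and the bridging oxygen O1. O1 links C8 to C6. C6 carries an amino group and a carbonyl oxygen beside O1. The products are `C[CH:8]=[O:1]` and `N[C:6](=O)[OH:5]`.

Now I list what must happen. C6-O5 forms. C6-O1 breaks. C8-O5 breaks. C8-O1 rises to a double bond. The hydrogen on O5 stays on O5, so the hydroxyl group travels whole from C8 to C6. The reacting atoms C8, O1, C6 and O5 close a ring of four atoms at the transition state.

What would one expect from this alone? The forecaster reasoned that O5 would lean toward C6 as a nucleophile does toward a carbonyl carbon. It reasoned that C6 would take on partial tetrahedral character, so that C6-O5 would change before C8-O5. The forecaster thought that O1 would then be expelled from C6, and that C8-O5 would give way as the new carbonyl group grows at C8. With addition first and the cleavages afterwards, the path was expected to run in two stages through its single transition state. The forecaster expected a high barrier, because the bonds would have to reorganise inside a small ring with poor orbital alignment and with no hydrogen moving to help. It thought that the amino group and the two carbonyl products would keep the barrier from being extreme. The transition state should sit in the middle of the overall change.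

Now I walk the path. I fix my conventions at the start. For the energies, unless something else is named, an energy here is an electronic energy at B3LYP-D3(BJ)/def2-SVP in the gas phase, and a barrier is counted from the minimum at the reactant end of the path. For the bonds, the charges are IAO charges and the bond orders are of Wiberg's kind, in the IAO basis.

I stop at a point on the reactant side and look at how close O5 stands to C6 there, and at what O1 still has of C6. 26% into the stretch of the path in which the bonds change, the electronic energy at B3LYP-D3(BJ)/def2-SVP in the gas phase stands at 39.3 kcal/mol above the minimum at the reactant end of the path; C6-O5 is 1.95 Å long (bond order 0.20), C6-O1 is 1.67 Å long (0.66), C8-O5 is 1.47 Å long (0.88).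

Next I ask where the top lies. In the calculation, the transition state comes at 51% of the stretch of the path in which the bonds change. On its position: the blind forecast that the transition state would be central holds: judged by how far the bond changes have come, the transition state is central.

How high is that top? The climb comes out as a barrier of 56.0 kcal/mol in electronic energy above the minimum at the reactant end of the path at B3LYP-D3(BJ)/def2-SVP in the gas phase. A second functional on the same geometry gives a barrier of 56.8 kcal/mol in electronic energy above the minimum at the reactant end of the path at ωB97M-V/def2-TZVP//B3LYP-D3(BJ)/def2-SVP in the gas phase. The blind forecast of 40.0 kcal/mol for the barrier in electronic energy above the minimum at the reactant end of the path at B3LYP-D3(BJ)/def2-SVP in the gas phase lies 16.0 kcal/mol under the calculated value.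

I go on to the product end. There I look at whether O5 has settled on C6, and at the distances from O1 to C6 and from O5 to C8. 98% into the stretch of the path in which the bonds change, the electronic energy at B3LYP-D3(BJ)/def2-SVP in the gas phase stands at 19.7 kcal/mol above the minimum at the reactant end of the path; C6-O5 is 1.38 Å long (bond order 0.98), C6-O1 is 2.42 Å long (0.02), C8-O5 is 2.25 Å long (0.07).

Two questions are left. Which bond moves when? For the forming bond, C6-O5 reaches half of its change at 51% of the stretch of the path in which the bonds change. For the bond from the carbamate carbon to the bridging oxygen, C6-O1 reaches half of its change at 38% of that stretch, and for the bond that releases the hydroxyl group, C8-O5 reaches half of its change at 55% of that stretch. The guess that O5 would add first and O1 be expelled afterwards does not hold: C6-O1 reaches half of its change before C6-O5 does. As to the sequence, the blind forecast that C6-O5 would change before C8-O5 along the path stays open: the calculation does not settle it.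

And the shape of the path as a whole. The forecast that the path would run in two stages does not hold: along the path the bonds change in one stage.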